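Look at the two molecules before you think about any energy. The first is `COC(=O)[C:1](C#N)=[N+:6]=[N-:8]`. What sits on C1? A methyl ester group and a cyano group, and C1 is also joined to N6, which carries the formal positive charge; N8, at the end of the chain, carries the formal negative one. The second molecule is `CC(=O)O[CH:3]=[CH2:5]`. Here C3 bears the acetoxy group through its oxygen, and C5 is a plain methylene end.

Now read the product, `COC(=O)[C@@:1]1(C#N)[N:6]=[N:8][C@H:3](OC(C)=O)[CH2:5]1`. Which bonds are new? C1-C5 forms and N8-C3 forms, two new bonds, and with them a ring of five atoms appears in the drawn product. The bond C1-N6 drops to a single bond, and C5-C3 drops to a single bond as well. The formal charges on N6 and N8 are gone. C1 still holds its ester and cyano groups, C3 still holds its acetoxy group, and both are now stereocentres. At the saddle point the reacting atoms form a ring of five atoms, with the methyl ester's carbonyl group s-cis to the C1-N6 bond.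

What is open, then? How high is the saddle point above the two molecules? And how does that number depend on the level at which you ask for it? You need a convention before any energy is named: the level is B3LYP-D3(BJ)/def2-SVP in the gas phase and the energies are given in electronic energy, unless something else is named; a barrier is counted from the separated molecules. The saddle point and the minima on both sides were optimised there, and every other level is a single point on those structures.

Start with the geometry's own level, where the climb comes out as an 18.7 kcal/mol barrier in electronic energy above the separated molecules at B3LYP-D3(BJ)/def2-SVP in the gas phase. Take away nothing from the structures and ask again with another name on the method. You then get a 26.2 kcal/mol barrier in electronic energy above the separated molecules at B3LYP/6-31G(d)//B3LYP-D3(BJ)/def2-SVP in the gas phase. Change the basis set's name and you find a 28.2 kcal/mol barrier in electronic energy above the separated molecules at B3LYP/def2-SVP//B3LYP-D3(BJ)/def2-SVP in the gas phase. The remaining level yields an 18.5 kcal/mol barrier in electronic energy above the separated molecules at PBE0-D3(BJ)/def2-SVP//B3LYP-D3(BJ)/def2-SVP in the gas phase.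

And the reaction energies? At the geometry's own level the calculation gives a -23.5 kcal/mol reaction energy in electronic energy between the separate, relaxed molecules of the two sides at B3LYP-D3(BJ)/def2-SVP in the gas phase. Next comes a -20.6 kcal/mol reaction energy in electronic energy between the separate, relaxed molecules of the two sides at B3LYP/6-31G(d)//B3LYP-D3(BJ)/def2-SVP in the gas phase. After that you have a -16.6 kcal/mol reaction energy in electronic energy between the separate, relaxed molecules of the two sides at B3LYP/def2-SVP//B3LYP-D3(BJ)/def2-SVP in the gas phase. The last of the four is a -31.0 kcal/mol reaction energy in electronic energy between the separate, relaxed molecules of the two sides at PBE0-D3(BJ)/def2-SVP//B3LYP-D3(BJ)/def2-SVP in the gas phase.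

Now the differences for the barrier, in the same order of levels. Set against B3LYP-D3(BJ)/def2-SVP, B3LYP/6-31G(d)//B3LYP-D3(BJ)/def2-SVP raises the barrier, counted from the separated molecules, by 7.5 kcal/mol, both in electronic energy in the gas phase. Set against B3LYP-D3(BJ)/def2-SVP, B3LYP/def2-SVP//B3LYP-D3(BJ)/def2-SVP raises the barrier, counted from the separated molecules, by 9.4 kcal/mol, both in electronic energy in the gas phase. Set against B3LYP-D3(BJ)/def2-SVP, PBE0-D3(BJ)/def2-SVP//B3LYP-D3(BJ)/def2-SVP moves the barrier, counted from the separated molecules, by 0.3 kcal/mol, which counts as about the same, both in electronic energy in the gas phase.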